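Which bonds between labelled atoms have to be made and broken in `COC(=O)c1ccc([C:7]2=[CH:3][C:5](=[O:4])[C:10](=[O:2])[N:6]2C)cc1>>COC(=O)c1ccc(/[C:7]([CH:3]=[C:5]=[O:4])=[N:6]\C)cc1.[C-:10]#[O+:2]`? As drawn, from left to right, this step is a loss of carbon monoxide from a pyrrole-2,3-dione to an imidoylketene.

What stands at the reacting atoms in the reactant? It holds a five-membered ring of N6, C7, C3, C5 and C10. N6 bears a methyl group and is bonded to C7 and C10. C7 bears a benzene ring, which carries a methyl ester group at its para position, and C7 is double-bonded to C3. C3 bears one hydrogen and is bonded to C5. C5 and C10 are neighbouring carbonyl carbons, with O4 on C5 and O2 on C10.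

Which bonds are lost? N6-C10 breaks and C10-C5 breaks. These are the two ring bonds that hold C10, so C10 leaves the ring with O2 on it, and the five-membered ring is gone. No bond forms between atoms that are apart in the reactant.

What becomes of the bonds that stay? N6-C7 rises to a double bond. C3-C7 drops to a single bond. C5-C3 rises to a double bond. C5-O4 is drawn as a double bond on both sides of the reaction.

What is new in the products? The ring has given way to an open chain. N6 now bears only its methyl group and C7. C5 now bears only C3 and O4, with a double bond to each. The second product is carbon monoxide, drawn with a triple bond between C10 and O2, a negative formal charge on C10 and a positive formal charge on O2.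

Barriers from the reactant at its lowest located minimum, in electronic energy, in the gas phase, on geometries optimised at B3LYP-D3(BJ)/def2-SVP. This step's barrier is 45.2 kcal/mol at B3LYP-D3(BJ)/def2-SVP and 43.2 kcal/mol at ωB97M-V/def2-TZVP: it moves by -2.0 kcal/mol. Of its class 125 steps are computed alike: for them that move has a median of -2.7 kcal/mol, and eight of ten lie between -3.6 kcal/mol and -1.7 kcal/mol: this step lies inside that span. A next step of this class computed alike: its barrier at B3LYP-D3(BJ)/def2-SVP plus the class's median, give or take 1.0 kcal/mol, is what to expect at ωB97M-V/def2-TZVP: it held in eight of ten or more of these steps. On this step itself 45.2 kcal/mol with the median added gives 42.5 kcal/mol, 0.7 kcal/mol from the 43.2 kcal/mol at ωB97M-V/def2-TZVP: within that allowance; with nothing added the two barriers lie 2.0 kcal/mol apart; this step is itself among the 125 steps counted.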